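Take the left side of the drawing first. `C=C([O-])[NH+]1CCC1` has a methylene end on a carbon that also holds an oxygen and a nitrogen. The nitrogen belongs to a four-membered ring. It carries a hydrogen and a formal positive charge, and the oxygen carries a formal negative charge. Beside this molecule stands one water, `O`.

The whole step, with labels on the reacting atoms, is `C=[C:4]([NH+:3]1CCC1)[O-:5].[OH2:6]>>C=[C:4]([N:3]1CCC1)[OH:5].[OH2:6]`. The hydrogen on N3 is H3, the charged oxygen is O5, and N3 and O5 both sit on C4. Two bonds break, H3-N3 and O6-H6, and two form, H3-O6 and O5-H6. The water hands H6 to O5 and takes H3 from N3. On the right stand `C=C(O)N1CCC1`, neutral as drawn, and a new water, `O`. The step drawn here, read from left to right, is a proton transfer step of an addition of a nitrogen nucleophile to a heterocumulene (the proton moves in the zwitterion over one relay molecule).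

How high is the climb for this transfer? From which starting point is it counted, and how far does the number move when the method or the surrounding medium changes? The setting, unless another is named: electronic energy, ωB97M-V/def2-TZVP//B3LYP-D3(BJ)/ma-def2-SVP (with p functions on hydrogen), a conductor-like polarizable continuum model of water, with a barrier measured from the separated molecules; the geometries were optimised in that medium too.

For the water and the ring compound starting apart, the calculation gives a barrier of 5.2 kcal/mol at ωB97M-V/def2-TZVP//B3LYP-D3(BJ)/ma-def2-SVP (with p functions on hydrogen) in a conductor-like polarizable continuum model of water, in electronic energy, above the separated molecules. The two partners can also meet and form a complex, and that complex is a starting point of its own. Counted from there, the same saddle point carries a barrier of 9.6 kcal/mol at ωB97M-V/def2-TZVP//B3LYP-D3(BJ)/ma-def2-SVP (with p functions on hydrogen) in a conductor-like polarizable continuum model of water, in electronic energy, above the complex of the two partners. The gap between the two zeros has its own figure: counted from the complex of the two partners the barrier in electronic energy at B3LYP-D3(BJ)/ma-def2-SVP (with p functions on hydrogen) in a conductor-like polarizable continuum model of water is 5.2 kcal/mol higher than counted from the separated molecules. The depth of the complex is no sharp number here: in a double-zeta basis close partners borrow each other's basis functions, and that lowers both the complex and the transition state by a few kcal/mol against the separated molecules.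

So much for the starting point. The next question is the method. How much does the height of this one saddle point depend on the functional and basis set chosen? With the saddle point and the minima on both sides kept as optimised at B3LYP-D3(BJ)/ma-def2-SVP (with p functions on hydrogen), the barrier in electronic energy above the separated molecules in a conductor-like polarizable continuum model of water comes to 3.1 kcal/mol at B3LYP-D3(BJ)/ma-def2-SVP (with p functions on hydrogen), 4.3 kcal/mol at B3LYP-D3(BJ)/def2-TZVP, 4.7 kcal/mol at M06-2X/def2-TZVP, 3.0 kcal/mol at PBE0-D3(BJ)/def2-TZVP and 5.2 kcal/mol at ωB97M-V/def2-TZVP.

A chemist also changes the solvent, so what does the surrounding medium do to the count? Going from the gas phase to a conductor-like polarizable continuum model of dichloromethane at B3LYP-D3(BJ)/ma-def2-SVP (with p functions on hydrogen), both on the geometries optimised in a conductor-like polarizable continuum model of water, in electronic energy, raises the barrier, counted from the separated molecules, by 10.5 kcal/mol. Next, going from the gas phase to a conductor-like polarizable continuum model of acetonitrile at B3LYP-D3(BJ)/ma-def2-SVP (with p functions on hydrogen), both on the geometries optimised in a conductor-like polarizable continuum model of water, in electronic energy, raises the barrier, counted from the separated molecules, by 11.7 kcal/mol. And going from the gas phase to a conductor-like polarizable continuum model of water at B3LYP-D3(BJ)/ma-def2-SVP (with p functions on hydrogen), both on the geometries optimised in a conductor-like polarizable continuum model of water, in electronic energy, raises the barrier, counted from the separated molecules, by 11.9 kcal/mol.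

Where does the step lead? The transfer ends with a reaction energy of -5.6 kcal/mol at ωB97M-V/def2-TZVP//B3LYP-D3(BJ)/ma-def2-SVP (with p functions on hydrogen) in a conductor-like polarizable continuum model of water, in electronic energy, between the minima at the two ends of the path. The path also shows a reaction energy of -3.5 kcal/mol at B3LYP-D3(BJ)/ma-def2-SVP (with p functions on hydrogen) in a conductor-like polarizable continuum model of water, in electronic energy, between the minima at the two ends of the path.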